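The forecaster thought first of an acetyl group moving from nitrogen to carbon. I start there too, with the structure in front of me: `C=[C:3](C)[CH2:1][NH:2][C:5](C)=O`. I read the connections. C1 is a methylene carbon. It is bonded to C3 on one side and to N2 on the other. N2 carries the acetyl carbon C5. C3 is the substituted alkene carbon, with a methyl group and a terminal methylene group on it.

Now the products: `[NH:2]=[CH2:1]` and `C=[C:3](C)[C:5](C)=O`. I list what has to happen. C5-C3 forms. C1-C3 breaks. N2-C5 breaks. C1-N2 rises to a double bond. The four atoms C1, N2, C5 and C3 make up the ring of reacting atoms, a ring of four.

Back to the forecast. The forecaster reasoned that a thermal shift through such a small ring would be poor in orbital terms. It reasoned that the amide stabilisation across the nitrogen-acyl link would have to be given up. The forecaster judged that the new imine double bond and the new conjugation in the enone would be the only compensation. A very high barrier was expected on that reasoning. For the geometry, the forecaster thought that the approach of the carbonyl carbon to a fully substituted alkene carbon would be hindered. It reasoned that bond making would trail bond breaking, so that the new carbon-carbon bond should still be long at the saddle point. The amide bond was expected to be considerably stretched but still present. The forecaster judged that the transition state should be central, since the old bonds would be substantially cleaved while the new one would be only partly made.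

Now the calculation. I take geometry before energy. I begin with the new bond, and the optimised saddle point has C5-C3 measuring 1.86 Å at the transition state. On that distance, the forecast of 2.15 Å for C5-C3 came out 0.29 Å too long. For reference, the finished bond shows C5-C3 measuring 1.51 Å at the product end of the path.

Next, the amide bond. It starts with N2-C5 measuring 1.37 Å at the reactant end of the path. The saddle point has N2-C5 measuring 1.69 Å at the transition state. The forecast of 1.85 Å for N2-C5 came out 0.16 Å too long.

The third bond is C1-C3. I note C1-C3 measuring 1.52 Å at the reactant end of the path, and then C1-C3 measuring 2.02 Å at the transition state.

How far has each bond come? I need a definition here: by bond order is meant the Wiberg bond order in the IAO basis, by charge the IAO charge, at B3LYP-D3(BJ)/def2-SVP. With that in hand, C5-C3 has covered 54% of the way to its product bond order at the transition state. Then C1-C3 has covered 61% of the way to its product bond order, and N2-C5 has covered 49% of the way to its product bond order. The bond that stays in the imine shows a bond order of 1.35 for C1-N2. Over the set, the three forming and breaking bonds have made 55% of their change in bond order on average. As for where the saddle point lies along the path, the blind forecast that the transition state would be central holds: this is a central transition state. I also note that the path runs in one stage.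

Now the energies. A convention comes with them: unless something else is named, an energy here is an electronic energy at ωB97M-V/def2-TZVP on geometries from B3LYP-D3(BJ)/def2-SVP in the gas phase, and a barrier is counted from the minimum at the reactant end of the path. The two ends of the path are separated by a 31.5 kcal/mol reaction energy in electronic energy between the minima at the two ends of the path at ωB97M-V/def2-TZVP//B3LYP-D3(BJ)/def2-SVP in the gas phase. How high is the climb? The calculation finds a barrier of 99.7 kcal/mol in electronic energy above the minimum at the reactant end of the path at ωB97M-V/def2-TZVP//B3LYP-D3(BJ)/def2-SVP in the gas phase. Against that height, the blind forecast of 65.0 kcal/mol for the barrier in electronic energy above the minimum at the reactant end of the path at ωB97M-V/def2-TZVP//B3LYP-D3(BJ)/def2-SVP in the gas phase came out 34.7 kcal/mol too low.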